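Which groups sit at the reacting atoms? In `C/[CH:8]=[N+:4](/C)[O-:9]`, C8 bears a methyl group and one hydrogen, N4 bears a second methyl group, and O9 is bonded to N4 alone. In `C/[N:6]=[CH:5]/CC(F)(F)F`, N6 bears a methyl group, and C5 bears one hydrogen and a methylene carrying a trifluoromethyl group. The other side of the step is `C[C@@H:8]1[N:4](C)[O:9][N:6](C)[C@@H:5]1CC(F)(F)F`.

As drawn, from left to right, this step is a 1,3-dipolar cycloaddition of a nitrone to an imine. This way round is one of two ways in which these two partners could add; calculation alone does not settle which way such partners take in an experiment.

What is each reactant as drawn? The nitrone has a C8-N4 double bond, with a formal positive charge on N4 and a formal negative charge on O9. The imine has a C5-N6 double bond and carries no formal charge.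

Which bonds change? Two bonds form: C8-C5 joins the two carbons, and O9-N6 joins the oxygen of the nitrone to the nitrogen of the imine. C8-N4 drops to a single bond, and C5-N6 drops to a single bond. No bond breaks.

What stands on the product side? The product is a saturated five-membered ring of two carbons, two nitrogens and one oxygen. O9 has one bond to N4 and one to N6, and neither atom bears a formal charge. C8 and C5 are stereocentres, and the drawing gives each a defined configuration.

Electronic energies in the gas phase are used throughout; each reaction energy is taken between the separate, relaxed molecules of the two sides; the geometries come from B3LYP-D3(BJ)/def2-SVP and stay the same at both levels. This step's reaction energy reads 5.8 kcal/mol at B3LYP-D3(BJ)/def2-SVP and 3.8 kcal/mol at ωB97M-V/def2-TZVP, a shift of -2.0 kcal/mol. For this class (73 counted steps), the median shift is -2.9 kcal/mol, with eight of ten between -5.4 kcal/mol and -1.5 kcal/mol; this step is not among those counted; it lies inside that span. On a further step of the class, its reaction energy at B3LYP-D3(BJ)/def2-SVP less 2.9 kcal/mol stands for the one at ωB97M-V/def2-TZVP, allowing 2.5 kcal/mol, that span's farthest reach from its median; such a margin covers the move from one level to the other and says nothing of the error left at the second. Applied to this step, the rule turns 5.8 kcal/mol into 2.9 kcal/mol (less 2.9 kcal/mol); the calculation at ωB97M-V/def2-TZVP has 3.8 kcal/mol, a gap of 0.9 kcal/mol, inside the margin.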